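The question is which bonds the step `CC[CH:7]=[N+:8]=[N-:5].C[C:2]1=[CH:1]C1>>CC[C@@H:7]1[N:8]=[N:5][C@@:2]2(C)C[C@@H:1]12` makes and loses at its labelled atoms, and where this step stands in its class. C7 of `CC[CH:7]=[N+:8]=[N-:5]` carries an ethyl group and one hydrogen and is bonded to N8, which bears the formal positive charge; N8 is bonded in turn to the terminal N5, which bears the formal negative charge. In `C[C:2]1=[CH:1]C1`, a three-membered ring with one methylene carbon, the double bond joins C2, which bears a methyl group, to C1, which bears one hydrogen. As drawn, from left to right, this step is a 1,3-dipolar cycloaddition of a diazo compound to an alkene. On the product side stands `CC[C@@H:7]1[N:8]=[N:5][C@@:2]2(C)C[C@@H:1]12`, a neutral molecule with two fused rings. C7-C1 is a new bond, and N5-C2 is a new bond. C7-N8 drops to a single bond, and C1-C2 drops to a single bond. The atoms C7, N8, N5, C2 and C1 make up a five-membered ring, which shares the edge between C1 and C2 with the three-membered ring. A reaction energy is the difference between the separate, relaxed molecules of the two sides; the energies are electronic, in the gas phase; both levels are run on one set of geometries, from B3LYP-D3(BJ)/def2-SVP. At B3LYP-D3(BJ)/def2-SVP this step's reaction energy is -60.7 kcal/mol; at ωB97M-V/def2-TZVP it is -66.9 kcal/mol, a shift of -6.2 kcal/mol. Among the 719 steps counted for this class, the shift has a median of -5.9 kcal/mol, eight of ten from -7.4 kcal/mol to -4.4 kcal/mol; this step is among those counted and lies inside that span. For a further step in this class, the estimate of the reaction energy at ωB97M-V/def2-TZVP is the value at B3LYP-D3(BJ)/def2-SVP less 5.9 kcal/mol; the margin is 1.5 kcal/mol, as far as that span reaches from the median; what the margin covers is the shift's spread among the counted steps, not the error of either level. Applied to this step, the rule turns -60.7 kcal/mol into -66.6 kcal/mol (less 5.9 kcal/mol); the calculation at ωB97M-V/def2-TZVP has -66.9 kcal/mol, a gap of 0.3 kcal/mol, inside the margin.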